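`C=C/[CH:3]=[N+:1](\C)[CH2-:4].CC(=O)[C:5]#[CH:7]`

Groups at the reacting atoms, read off the drawing: a vinyl group on C3, a methyl group on N1 and an acetyl group on C5, in `C=C/[CH:3]=[N+:1](\C)[CH2-:4].CC(=O)[C:5]#[CH:7]>>C=C[C@@H:3]1[N:1](C)[CH2:4][C:5](C(C)=O)=[CH:7]1`. As drawn, from left to right, this step is a 1,3-dipolar cycloaddition of an azomethine ylide to an alkyne. The left side has two molecules. The ylide is an open chain: C3 carries one hydrogen and is double-bonded to N1, which bears the formal plus charge, and C4 is a methylene end with the formal minus charge. The alkyne is a terminal one: C7 carries one hydrogen, and the triple bond C7-C5 links it to the carbon with the acetyl group. The right side has one neutral molecule, a five-membered ring of N1, C3, C7, C5 and C4, with no formal charges left. Two bonds are new on the product side: C3-C7 forms between the vinyl-bearing carbon and the hydrogen-bearing end of the alkyne, and C4-C5 forms between the methylene end and the acetyl-bearing carbon. No bond is gone outright. C3-N1 drops to a single bond, and C7-C5 drops to a double bond, which now stands inside the ring. The product is drawn as one enantiomer, with C3 as its stereocentre. In this class two molecules become one; both reaction energies are differences between the separate, relaxed molecules of the two sides, product side less reactant side; everything here is at B3LYP-D3(BJ)/def2-SVP in the gas phase, the geometries and harmonic frequencies too; each species counts as an ideal gas at 1 atm, 298.15 K. This step's reaction energy: -83.1 kcal/mol in electronic energy, -64.9 kcal/mol in free energy; the correction is +18.2 kcal/mol. By itself the entropy term is +14.5 kcal/mol: of two molecules' translation and rotation only one molecule's is left in the product; beside the entropy term stands +3.7 kcal/mol of zero-point energy and thermal enthalpy. For the 22,021 computed steps of whatever class in which two molecules become one, the largest with 28 non-hydrogen atoms, the corrections centre on a median of +18.1 kcal/mol, with four in five between +16.1 kcal/mol and +19.7 kcal/mol; for a similar step of a class not counted here: add 18.1 kcal/mol to its electronic reaction energy; margin 2.0 kcal/mol. The margin is too narrow for some kinds of joining, though, whose correction is only about 15 kcal/mol. In this one class 482 steps are counted: median correction +17.9 kcal/mol, four fifths of them between +16.3 kcal/mol and +19.5 kcal/mol; this step's own correction lies inside that range. The reaction energy in free energy of a further step of this class is estimated by its electronic reaction energy plus 17.9 kcal/mol, the margin being 1.6 kcal/mol, as far as that range reaches from the median; it is the correction's spread that the margin measures: how accurate the reaction energy is at this level is another matter. For this step the count of molecules alone leads to -65.0 kcal/mol, the calculation to -64.9 kcal/mol: a gap of 0.1 kcal/mol, inside the count's margin of 2.0 kcal/mol. The class's rule on this step: -83.1 kcal/mol plus 17.9 kcal/mol gives -65.2 kcal/mol, 0.3 kcal/mol from the computed -64.9 kcal/mol, inside the class's margin of 1.6 kcal/mol; the nearer estimate is the coarser one.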